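`C/[N:6]=[CH:2]/[CH:3]=[C:8](/c1cccc(F)c1)[O:1][C:7](C)=O>>C[N:6](/[CH:2]=[CH:3]\[C:8](c1cccc(F)c1)=[O:1])[C:7](C)=O`

`COC/[C:8](=[CH:3]/[CH:2]=[N:6]/C)[O:1][C:7](C)=O>>COC[C:8](/[CH:3]=[CH:2]\[N:6](C)[C:7](C)=O)=[O:1]`

The two reactions shown share their class: either one, taken from left to right as drawn, is a 1,5-shift of an acyl group from oxygen to nitrogen.

Both the 3-fluorophenyl member and the methoxymethyl member are built on one chain of atoms: N6 with its methyl group, then C2, C3 and C8, with O1 on C8. On the left-hand side of each reaction, N6 is double-bonded to C2, C3 is double-bonded to C8, and the acetyl group, through its carbonyl carbon C7, sits on O1. That makes an imine and an enol ester in one molecule. On the right-hand side of each, the acetyl group sits on N6, giving an amide nitrogen, and O1 is the oxygen of a ketone at C8. The right-hand side has the new bond N6-C7, and O1-C7 is lost. C2-C3 rises to a double bond, and so does C8-O1. N6-C2 drops to a single bond, and so does C3-C8. The one group changed is the group on C8: a 3-fluorophenyl ring in the 3-fluorophenyl member, a methoxymethyl chain in the methoxymethyl member. On the left-hand side this group stands on C8, an atom with changing bonds, next to O1, which carries C7, and with C3 and C2 between it and N6. On the right-hand side it stands on the ketone carbon C8, with C3, C2 and N6 between it and C7.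

What is compared throughout is the electronic reaction energy in the gas phase; one definition serves both members: right-hand side less left-hand side, taken between the reactant and the product, each at its lowest located minimum; lower means more negative or less positive, and a lower member is named only where the two differ by more than 1.0 kcal/mol; the same structures, those optimised at B3LYP-D3(BJ)/def2-SVP, are used at both levels.

The 3-fluorophenyl member has a reaction energy of -11.1 kcal/mol at B3LYP/def2-SVP, the methoxymethyl member one of -10.0 kcal/mol; the 3-fluorophenyl member's reaction energy is the lower of the two, by 1.1 kcal/mol.

The reaction energies at B3LYP-D3(BJ)/def2-SVP are -12.4 kcal/mol (the 3-fluorophenyl member) and -11.8 kcal/mol (the methoxymethyl member), 0.6 kcal/mol from each other: no lower member is named.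

Run the methoxymethyl member's reaction forwards and the 3-fluorophenyl member's backwards, on paper: the energy of that exchange is the methoxymethyl member's reaction energy less the 3-fluorophenyl member's.

From B3LYP/def2-SVP to B3LYP-D3(BJ)/def2-SVP, -1.3 kcal/mol is the shift of the 3-fluorophenyl member's reaction energy and -1.8 kcal/mol that of the methoxymethyl member's; that takes the difference from +1.1 kcal/mol to +0.6 kcal/mol: a change of 0.5 kcal/mol.

The count for this class covers 170 pairs built from 149 reactions: one reaction energy shifts by 2.9 kcal/mol and a pair's difference by 0.6 kcal/mol (median sizes); in eight pairs out of ten the difference changes by 2.2 kcal/mol at most; a lower member is named at B3LYP/def2-SVP in 112 pairs; at B3LYP-D3(BJ)/def2-SVP that member stays lower in 101, gives way in none, and the call is too close in 11; this pair was itself counted.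

If the pair is a new one of this class, the difference at B3LYP/def2-SVP serves as the estimate at B3LYP-D3(BJ)/def2-SVP, to within 2.2 kcal/mol eight times out of ten; the ranking is kept in 101 of 112 ranked pairs; the 0.6 kcal/mol of a difference compares with 2.9 kcal/mol for a reaction energy on its own: at least double; the 2.2 kcal/mol reflects how the differences scatter, not how accurate either level is.

This pair's own difference changes by 0.5 kcal/mol between the two settings, within the rule's 2.2 kcal/mol; and a ranking is possible at B3LYP/def2-SVP (the 3-fluorophenyl member lower) but not at B3LYP-D3(BJ)/def2-SVP.

How often such an estimate holds was counted on some computed cases of the class; for further cases it may hold less often.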